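Notes to self on the fragmentation of `COCCC=O`. What the forecaster could see: the drawn structures, the list of bonds that change, the level and the medium. What it could not see: any energy, any length, any bond order from the calculation.

The step as drawn is `C[O:3][CH2:5][CH2:2]C=O>>C[O+:3]=[CH-:5].O=C[CH3:2]`. The reactant has a methoxy oxygen O3 on C5, and C5 is joined to the methylene C2, which carries the aldehyde group. C5-C2 breaks. C5-H5 breaks. C2-H5 forms. So H5 moves from C5 across to C2 while the chain comes apart, and the products are `[CH-:5]=[O+:3]C` and `[CH3:2]C=O`. Three of the named atoms, C5, H5 and C2, make up the ring at the transition state; O3 lies outside it.

The forecast. The forecaster reasoned that the step run backwards would be the insertion of a singlet carbene into a carbon-hydrogen bond. It reasoned that such an insertion should come with only a small barrier of its own. The forward barrier was therefore expected to be the whole cost of making the products plus that small remainder. The forecaster thought that this cost would be large because a carbon-carbon single bond is given up, while one bond to hydrogen would only be traded for another of like strength. It reasoned that the oxygen next to the carbene carbon would help but should leave the carbene a costly species. The forecaster judged that the aldehyde group on C2 would give no real help in receiving the hydrogen. On the look of the saddle point, the forecaster argued that an early transition state for the reverse insertion should mean a late one in the forward direction. It pictured the migrating hydrogen roughly midway, and it expected the hydrogen to sit slightly closer to its destination carbon than to the carbon it leaves.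

Now the calculated geometry, starting with the hydrogen. At the start of the path the optimised structure has a C5-H5 distance of 1.11 Å at the reactant end of the path and a C5-C2 distance of 1.54 Å. At the saddle point the bond to the receiving carbon shows a C2-H5 distance of 1.37 Å at the transition state. For this bond, the forecast of 1.30 Å for C2-H5 came out 0.07 Å too short, which counts as a hit. The bond that H5 is leaving stands at a C5-H5 distance of 1.29 Å. The forecast of 1.35 Å for C5-H5 came out 0.06 Å too long, which counts as a hit. The guess that H5 would sit slightly closer to C2 does not hold, though: at the saddle point it is closer to C5. The carbon-carbon contact in the same structure comes with a C5-C2 distance of 2.44 Å.

A word on definitions for what comes next: by bond order is meant the Wiberg bond order in the IAO basis, by charge the IAO charge, at B3LYP-D3(BJ)/def2-SVP. In these terms C2-H5 has covered 43% of the way to its product bond order at the transition state, and C5-H5 has covered 43% of the way to its product bond order. For the chain bond, C5-C2 has covered 63% of the way to its product bond order. The bond outside the ring shows a bond order of 1.33 for O3-C5. Averaged over the ring, the three forming and breaking bonds have made 50% of their change in bond order on average. Where the saddle point lies on the path: the blind forecast that the transition state would be late does not hold: the saddle point is central.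

Energies. Convention for these notes: barriers are counted from the minimum at the reactant end of the path; unless something else is named they are given in electronic energy, in the gas phase, at ωB97M-V/def2-TZVP//B3LYP-D3(BJ)/def2-SVP. Across the functionals I find a barrier of 75.1 kcal/mol in electronic energy above the minimum at the reactant end of the path at B3LYP-D3(BJ)/def2-SVP in the gas phase and a barrier of 81.5 kcal/mol in electronic energy above the minimum at the reactant end of the path at M06-2X/def2-TZVP//B3LYP-D3(BJ)/def2-SVP in the gas phase. The products' end of the path comes with a reaction energy of 62.4 kcal/mol in electronic energy between the minima at the two ends of the path at ωB97M-V/def2-TZVP//B3LYP-D3(BJ)/def2-SVP in the gas phase. The climb to the saddle point comes out as a barrier of 81.1 kcal/mol in electronic energy above the minimum at the reactant end of the path at ωB97M-V/def2-TZVP//B3LYP-D3(BJ)/def2-SVP in the gas phase. As for the height, the blind forecast of 88.0 kcal/mol for the barrier in electronic energy above the minimum at the reactant end of the path at ωB97M-V/def2-TZVP//B3LYP-D3(BJ)/def2-SVP in the gas phase came out 6.9 kcal/mol too high.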